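The drawn structures, `c1([c:4]([O-:3])nc(s1)-c1cnccn1)-c1nnn(CC)n1.[CH3:1][Cl:6]>>s1c([c:4]([O:3][CH3:1])nc1-c1cnccn1)-c1nnn(CC)n1.[Cl-:6]`, put the reacting oxygen on a thiazole ring. In the substrate, O3 carries the formal negative charge and sits on C4, a ring carbon bonded to the ring nitrogen and to the carbon that bears the ethyl-substituted tetrazole. The thiazole carbon between sulfur and nitrogen bears a pyrazine ring. In the chloromethane, C1 is a methyl carbon bearing Cl6. Two bonds change as drawn: O3-C1 forms and C1-Cl6 breaks. As drawn, the step is a halide displacement at carbon by an aryloxide.

From these structures, the forecaster reasoned that O3 would be a poor nucleophile. It reasoned that the charge would be spread into the thiazole ring and on into the tetrazole and pyrazine. It thought that forming the new bond would cost energy because charge would have to be localized back on O3. The forecaster expected a barrier well above those of small alkoxides. It thought that tightening into the ordered transition state would add some free energy. The forecaster expected a somewhat late transition state. It reasoned that the stabilized oxygen would push weakly, so that the chlorine should depart quite far before the oxygen bond took hold.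

The two reference lengths are C1-Cl6 at 1.81 Å at the start of the path and O3-C1 at 1.46 Å at the path's product end. The saddle point shows O3-C1 of length 1.98 Å at the saddle point. For the forming bond, the forecast of 1.93 Å for O3-C1 was 0.05 Å too short. The same structure has a C1-Cl6 length of 2.26 Å at the transition state. The guess of 2.20 Å for C1-Cl6 turned out 0.06 Å too short. The arrangement about C1 has an angle O3-C1-Cl6 of 177° at the saddle.

How far have the bonds changed? Here charges and Wiberg bond orders were computed with GFN2-xTB. The saddle point carries an O3-C1 bond order of 0.36 at the saddle point beside a C1-Cl6 bond order of 0.52. For the bond that ties O3 to the ring, there is a C4-O3 bond order of 1.40.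

Which partner gives up electrons? The substrate has given up charge at the saddle point, and the chloromethane has taken up charge at the saddle point.

How high is the step? OrbMol v2 (a neural network potential) gave the coordinates and energies. In what follows, values are gas-phase free energy (298 K and 1 atm, low modes treated after Grimme), counted from the complex of the two partners, except where stated. The computation yields an 18.2 kcal/mol barrier. The blind guess of 22.0 kcal/mol for the barrier turned out 3.8 kcal/mol too high. The path was followed from one initial conformer. The potential was built to copy ωB97M-V/def2-TZVPD.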